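`C1CC12C[N:3]1[C@@H]2[CH2:7]1`

N3-H7 has to be made and C7-H7 has to be broken in this step: `C1CC12C[N:3]1[C@@H]2[CH2:7]1>>C1CC12C[NH+:3]1[C@@H]2[CH-:7]1`. The steps of one class all share one pattern of changing bonds between the same elements; in this step a hydrogen-nitrogen bond forms and a carbon-hydrogen bond breaks; the members are steps that start from one molecule, taken from two public data sets and computed anew. In the steps of one class the same bonds change and the same ones share an atom; the members have at most 9 non-hydrogen atoms.

What is the starting molecule? It is a neutral, saturated amine built from two fused rings with a cyclopropane attached at a spiro carbon. N3 is bonded to three carbons and bears no hydrogen: C7, a methine carbon and a methylene carbon. C7 is a methylene carbon that carries H7 and one further hydrogen, and its two ring bonds go to N3 and to the methine carbon. These three atoms make up a three-membered ring. N3 and the methine carbon also belong to a four-membered ring, completed by the methylene carbon and the spiro carbon. Where does H7 have to go? N3 and C7 are direct neighbours, so the hydrogen passes between two bonded atoms of the three-membered ring. What is new in the product? N3-H7 is the new bond: N3 now bears a hydrogen and a formal positive charge, while C7 keeps one hydrogen and bears a formal negative charge.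

The geometries come from B3LYP-D3(BJ)/def2-SVP; the barriers, electronic energies in the gas phase, count from the minimum at the reactant end of the path. -1.8 kcal/mol: by so much this step's barrier moves from M06-2X/def2-TZVP, 67.1 kcal/mol, to ωB97M-V/def2-TZVP, 65.3 kcal/mol. For that change the class's median is -1.2 kcal/mol over 223 steps computed alike; eight of ten lie between -2.5 kcal/mol and 0.0 kcal/mol; this step lies inside that span. A median move of -1.2 kcal/mol is less than the scatter around it: the allowance counts for more than the median; for a next step of this class computed alike, add the class's median to its barrier at M06-2X/def2-TZVP and allow 1.3 kcal/mol either way for the barrier at ωB97M-V/def2-TZVP: of the steps counted, eight of ten or more bear that out. If nothing is added, this step's barrier at M06-2X/def2-TZVP is 1.8 kcal/mol off the one at ωB97M-V/def2-TZVP; the sum with the median, 65.9 kcal/mol, is 0.6 kcal/mol off, within the allowance. This step belongs to the 223 steps counted.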